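In `C[C:3]1=[C:9](C(C)(C)C)[CH2:1][C:7](=O)[O:5][CH2:8]1` a tert-butyl group sits on C9 and a methyl group on C3, the two ends of the ring double bond. C1 is a methylene that links C9 to the carbonyl carbon C7, and C8 is a methylene that links C3 to the ring oxygen O5. The reaction as drawn runs `CC(C)(C)[C:9]1=[C:3](C)[CH2:8][O:5][C:7](=O)[CH2:1]1>>CC(C)(C)[C:9]([C:3](C)=[CH2:8])=[CH2:1].O=[C:7]=[O:5]`. As drawn, from left to right, this step is a retro-hetero-Diels-Alder loss of carbon dioxide from a 3,6-dihydro-2-pyranone to a diene. C1-C7 and C8-O5 break, C1-C9, C3-C8 and O5-C7 rise to double bonds, and C9-C3 drops to a single bond.

The forecaster reasoned that two single bonds would have to stretch substantially before the new double bonds develop, and that neither would be weak. It expected the tert-butyl and methyl groups to give at most slight help to the barrier. The forecaster thought that oxygen lone-pair polarization would ease the loss of C8-O5 only somewhat. Stable linear carbon dioxide and a diene should be favourable products. The forecaster assumed that splitting into two pieces would add no electronic penalty. It expected the substituents to twist the diene out of planarity and cost it some conjugation. The forecaster concluded that the reaction would release energy overall.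

The level is ωB97M-V/def2-TZVP//B3LYP-D3(BJ)/def2-SVP in the gas phase and the energies are given in electronic energy, unless something else is named; a barrier is counted from the reactant at its lowest located minimum. The calculation finds a 44.5 kcal/mol barrier in electronic energy above the reactant at its lowest located minimum at ωB97M-V/def2-TZVP//B3LYP-D3(BJ)/def2-SVP in the gas phase. The blind forecast of 43.0 kcal/mol for the barrier in electronic energy above the reactant at its lowest located minimum at ωB97M-V/def2-TZVP//B3LYP-D3(BJ)/def2-SVP in the gas phase was 1.5 kcal/mol too low, which counts as a hit.

Zero-point energy is the vibrational energy that a molecule keeps even at absolute zero. With this term included, the saddle point stands at a 42.4 kcal/mol barrier in electronic energy with zero-point energy above the reactant at its lowest located minimum at ωB97M-V/def2-TZVP//B3LYP-D3(BJ)/def2-SVP in the gas phase. Enthalpy brings a 42.4 kcal/mol barrier in enthalpy above the reactant at its lowest located minimum at ωB97M-V/def2-TZVP//B3LYP-D3(BJ)/def2-SVP in the gas phase. Free energy brings a 42.6 kcal/mol barrier in free energy (harmonic, 1 atm) above the reactant at its lowest located minimum at ωB97M-V/def2-TZVP//B3LYP-D3(BJ)/def2-SVP in the gas phase. Changing the standard state leaves a 42.6 kcal/mol barrier in free energy (harmonic, 1 M) above the reactant at its lowest located minimum at ωB97M-V/def2-TZVP//B3LYP-D3(BJ)/def2-SVP in the gas phase. Next comes a 42.5 kcal/mol barrier in free energy (low modes after Grimme, 1 atm) above the reactant at its lowest located minimum at ωB97M-V/def2-TZVP//B3LYP-D3(BJ)/def2-SVP in the gas phase. The final form of the free energy is a 42.5 kcal/mol barrier in free energy (low modes after Grimme, 1 M) above the reactant at its lowest located minimum at ωB97M-V/def2-TZVP//B3LYP-D3(BJ)/def2-SVP in the gas phase. Going from electronic energy to free energy (low modes after Grimme, 1 M) at B3LYP-D3(BJ)/def2-SVP in the gas phase lowers the barrier, counted from the reactant at its lowest located minimum, by 2.0 kcal/mol.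

The next question is the level of theory. Across the functionals, the barrier in electronic energy above the reactant at its lowest located minimum in the gas phase, always with the saddle point and the minima on both sides as optimised at B3LYP-D3(BJ)/def2-SVP, comes to 38.9 kcal/mol at B3LYP-D3(BJ)/def2-SVP, 39.3 kcal/mol at B3LYP/6-31G(d), 46.1 kcal/mol at M06-2X/def2-TZVP, 43.6 kcal/mol at ωB97X-D/def2-TZVP and 44.5 kcal/mol at ωB97M-V/def2-TZVP. Taken one at a time, set against B3LYP-D3(BJ)/def2-SVP, B3LYP/6-31G(d)//B3LYP-D3(BJ)/def2-SVP moves the barrier, counted from the reactant at its lowest located minimum, by 0.4 kcal/mol, which counts as about the same, both in electronic energy in the gas phase. Next, set against B3LYP-D3(BJ)/def2-SVP, ωB97X-D/def2-TZVP//B3LYP-D3(BJ)/def2-SVP raises the barrier, counted from the reactant at its lowest located minimum, by 4.7 kcal/mol, both in electronic energy in the gas phase. Then, set against B3LYP-D3(BJ)/def2-SVP, M06-2X/def2-TZVP//B3LYP-D3(BJ)/def2-SVP raises the barrier, counted from the reactant at its lowest located minimum, by 7.1 kcal/mol, both in electronic energy in the gas phase.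

Continuum models of the medium come last. With the first solvent, going from the gas phase to a conductor-like polarizable continuum model of toluene at B3LYP-D3(BJ)/def2-SVP, in electronic energy, lowers the barrier, counted from the reactant at its lowest located minimum, by 1.4 kcal/mol, and going from the gas phase to the SMD (solvation model based on density) continuum model of toluene at B3LYP-D3(BJ)/def2-SVP, in electronic energy, moves the barrier, counted from the reactant at its lowest located minimum, by 0.5 kcal/mol, which counts as about the same. With the second solvent, going from the gas phase to a conductor-like polarizable continuum model of acetonitrile at B3LYP-D3(BJ)/def2-SVP, in electronic energy, lowers the barrier, counted from the reactant at its lowest located minimum, by 2.8 kcal/mol, and going from the gas phase to the SMD (solvation model based on density) continuum model of acetonitrile at B3LYP-D3(BJ)/def2-SVP, in electronic energy, lowers the barrier, counted from the reactant at its lowest located minimum, by 1.8 kcal/mol.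

What remains is where the step leads. The path ends with a reaction energy in electronic energy between the minima at the two ends of the path at B3LYP-D3(BJ)/def2-SVP in the gas phase that comes to -1.5 kcal/mol. It also ends with a reaction energy in electronic energy between the minima at the two ends of the path at ωB97M-V/def2-TZVP//B3LYP-D3(BJ)/def2-SVP in the gas phase that comes to -1.2 kcal/mol. The step also has a reaction energy in electronic energy between the separate, relaxed molecules of the two sides at ωB97M-V/def2-TZVP//B3LYP-D3(BJ)/def2-SVP in the gas phase that comes to 1.3 kcal/mol. For the energy of the whole step, the blind forecast of -12.0 kcal/mol for the reaction energy in electronic energy between the separate, relaxed molecules of the two sides at ωB97M-V/def2-TZVP//B3LYP-D3(BJ)/def2-SVP in the gas phase was 13.3 kcal/mol too low.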